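`C=[C:8]([O:2]O)[CH:3](C)[C:5](=O)O`

What does the barrier of a step that makes C5-O2 and breaks C3-C5 and C8-O2 come to in two kinds of calculation, and what allowance does a next step of its kind need?

Let us start with those three bonds, C5-O2, C3-C5 and C8-O2, in the reaction as drawn: `C=[C:8]([O:2]O)[CH:3](C)[C:5](=O)O>>C=[C:8]=[CH:3]C.O=[C:5](O)[O:2]O`. In this step, as in every member of its class, a carbon-oxygen bond forms, a carbon-carbon bond breaks, a carbon-oxygen bond breaks and a carbon-carbon single bond becomes a double bond; the members are steps that start from one molecule, all from two public data sets and recomputed here. Of a structure only the changing bonds, and which of them have an atom in common, decide on membership; 10 non-hydrogen atoms is the largest member's size.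

The reactant is one molecule, a carboxylic acid. Its acid carbon, C5, carries a carbonyl oxygen and a hydroxyl group and is joined to C3. C3 also carries a methyl group and one hydrogen, and its remaining neighbour is C8. C8 has a double bond to a terminal methylene group and carries a hydroperoxy group through O2. In the step, C5-O2 forms while C3-C5 and C8-O2 break, and C3-C8 rises to a double bond. At the saddle point, C3, C5, O2 and C8 make up a ring of four atoms. Two molecules come out. One is an allene, in which C8 has double bonds to C3 and to the methylene carbon. In the other, C5 bears the hydroperoxy group through the new bond to O2, beside its carbonyl oxygen and hydroxyl group.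

Counted from the minimum at the reactant end of the path: electronic energies, gas phase, geometries from B3LYP-D3(BJ)/def2-SVP throughout. +3.1 kcal/mol: by so much this step's barrier moves from B3LYP-D3(BJ)/def2-SVP, 70.5 kcal/mol, to ωB97M-V/def2-TZVP, 73.6 kcal/mol. In its class, 343 steps computed alike, the same change comes to +3.6 kcal/mol in the median and to between +0.9 kcal/mol and +6.6 kcal/mol in eight of ten: this step lies inside that span. Take the barrier at B3LYP-D3(BJ)/def2-SVP of a next step computed alike and add the median of its class; the barrier at ωB97M-V/def2-TZVP should lie within 3.0 kcal/mol of that: in the class itself that held for eight of ten or more of the steps. This step itself: 70.5 kcal/mol at B3LYP-D3(BJ)/def2-SVP against 73.6 kcal/mol at ωB97M-V/def2-TZVP, 3.1 kcal/mol apart; with the median added 74.1 kcal/mol, 0.5 kcal/mol apart: within the allowance. This step belongs to the 343 steps counted.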